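The forecaster's first thought went to the two partners on the page: `C1OCCC([c:8]2cc(c[c:4]([cH:2]2)OCc2ccc3c(c2)c(=O)ccn3C)F)(OC)C1.[CH3:9]>>O=c1ccn(c2c1cc(cc2)CO[C:4]1[C@@H:2]([CH3:9])[C:8](C=C(C=1)F)C1(CCOCC1)OC)C`. In kind, the step is an attack of a small carbon radical at a ring carbon of a six-membered aromatic ring.

The drawing is worth reading slowly. The ring carbon C2 bears a hydrogen and sits between C8 and C4. C8 carries a six-membered ring that holds one ring oxygen and has a methoxy group on the attachment carbon. C4 carries an ether oxygen, which is linked through a methylene group to a fused ring system. The fluorine stands on the ring carbon opposite C2. In the product, C2 holds both its hydrogen and the methyl group. The bond C2-C9 forms, and C8-C2 and C4-C2 each drop to a single bond.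

The forecaster reasoned that the ring would give up its aromatic character at C2. It reasoned that the new bond should more than repay that loss. The forecaster expected small polar effects from a radical that is neither strongly electrophilic nor strongly nucleophilic. It judged addition to plain benzene to be the right yardstick for the barrier. The unpaired electron should spread over C8, C4 and the fluorine-bearing carbon, and the forecaster expected their groups to lower the barrier slightly. The ether oxygen should help most. The group on C8 should hinder the approach to C2, and the forecaster expected that penalty to roughly cancel the electronic gain. The forecaster concluded that the barrier would stay close to the benzene value. It reasoned that the transition state should come early, and it expected the forming bond to be long there.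

Now for the computed side. Both energies and geometries stem from a neural network potential, OrbMol v2. Throughout, numbers mean gas-phase electronic energy, counted from the isolated molecules.

How high is the step? The calculation shows a barrier of 8.1 kcal/mol. The blind guess of 7.5 kcal/mol for the barrier ended up 0.6 kcal/mol too low. Comparing the two sides of the step gives a reaction energy of -15.5 kcal/mol, between the separate, relaxed molecules of both sides. The barrier comes from a single starting conformer.

Next come the bonds around C2. The ring bond toward the carbon bearing the oxygen ring appears as C8-C2 at 1.39 Å at the path's reactant end, C8-C2 at 1.42 Å at the transition state and C8-C2 at 1.51 Å at the product end. Its partner on the other side of C2 appears as C4-C2 at 1.39 Å at the reactant end of the path, C4-C2 at 1.42 Å in the transition structure and C4-C2 at 1.50 Å at the product end. For the new bond, the optimised structures have C2-C9 at 1.55 Å at the end of the path and C2-C9 at 2.17 Å at the transition state. The guess of 2.29 Å for C2-C9 proved 0.12 Å too long. The potential approximates ωB97M-V/def2-TZVPD. To match DFT on like steps, the energy of the separated reactants was raised by four tenths of a kcal/mol.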